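Question: for the rearrangement `c1cncc([C:7]([S:2][CH2:1][CH:9]=[CH2:8])=[CH2:4])c1>>c1cncc([C:7](=[S:2])[CH2:4][CH2:8][CH:9]=[CH2:1])c1`, how high is the barrier through the boat-shaped saddle point, how long are the two critical bonds there, and where along the path does that saddle point lie?

The forecaster could see the two drawn structures, the bonds that change, the level and the medium. It could see no energy, no length and no bond order from the calculation. The reactant `[CH2:8]=[CH:9][CH2:1][S:2][C:7](=[CH2:4])c1cccnc1` carries an allyl group on sulfur and a methylene end, C4, on the carbon that also bears the pyridine ring. In the product `[CH2:1]=[CH:9][CH2:8][CH2:4][C:7](=[S:2])c1cccnc1` the allyl group sits on C4. Read from the drawings, C4-C8 forms and S2-C1 breaks. C7-S2 rises to a double bond, as does C1-C9. C4-C7 drops to a single bond, and so does C9-C8. The reacting atoms form a ring of six atoms at the saddle point, in a boat shape.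

The forecaster reasoned that sulfur makes long, weak bonds to carbon, so that the breaking bond should be easy to stretch and the barrier should lie under that of the oxygen analogue. It thought that the pyridine ring on C7 would steady the saddle point somewhat. The forecaster argued that the boat shape would set the two allyl fragments eclipsed, and that this should cost several units of energy against a chair. On the geometry, the forecaster expected the new carbon-carbon bond to be long and only partly made. It expected the sulfur-carbon bond to be stretched beyond its normal length because of the large radius of sulfur. The forecaster assumed that boats would be more open than chairs, and it guessed both distances accordingly. It judged bond making and bond breaking to be alike in progress and expected only a mild driving force, so it guessed a central saddle point.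

Now the geometry. The optimised saddle point has C4-C8 at 2.19 Å at the transition state, against C4-C8 at 1.55 Å at the product end of the path. The blind forecast of 2.35 Å for C4-C8 at the transition state is 0.16 Å longer than the calculated value. The sulfur-carbon bond starts with S2-C1 at 1.84 Å at the reactant end of the path and reaches S2-C1 at 2.42 Å at the transition state. On this second distance, the forecast of 2.40 Å for S2-C1 is 0.02 Å shorter than the calculated value and counts as a hit.

For the position along the path a convention is needed: the charges are IAO charges and the bond orders are of Wiberg's kind, in the IAO basis, at B3LYP-D3(BJ)/def2-SVP. In these terms C4-C8 stands at 41% of its change in bond order at the transition state, and S2-C1 stands at 57% of its change in bond order. On average the two forming and breaking bonds stand at 49% of their change in bond order. The calculation also finds a synchronicity of 0.83 at the transition state, and the path has a single stage. As to where the saddle point lies, the blind forecast that the transition state would be central holds: this is a central transition state.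

Last the energies, with their convention: barriers are counted from the reactant at its lowest located minimum; unless something else is named they are given in electronic energy, in the gas phase, at ωB97M-V/def2-TZVP//B3LYP-D3(BJ)/def2-SVP. Between the two sides stands a reaction energy in electronic energy between the separate, relaxed molecules of the two sides at ωB97M-V/def2-TZVP//B3LYP-D3(BJ)/def2-SVP in the gas phase that comes to -1.8 kcal/mol. The climb to the boat comes out as a barrier in electronic energy above the reactant at its lowest located minimum at ωB97M-V/def2-TZVP//B3LYP-D3(BJ)/def2-SVP in the gas phase that comes to 31.7 kcal/mol. The blind forecast of 31.0 kcal/mol for the barrier in electronic energy above the reactant at its lowest located minimum at ωB97M-V/def2-TZVP//B3LYP-D3(BJ)/def2-SVP in the gas phase lies 0.7 kcal/mol under the calculated value and counts as a hit.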